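Let us put on the board what the forecaster could see, and what not. It could see the open chain `[H]/N=[C:3](\[N:4]=[C:7](C)C)[NH:5]C`, the ring `[H]/N=[C:3]1\[N-:4][C:7](C)(C)[N@@H+:5]1C`, the list of bonds that change, and the question asked. It saw no energy, no length and no geometry from any calculation.

We read the drawings ourselves. N5 carries a methyl group and a hydrogen and is bonded to C3. C3 is bonded to N4, and N4 is doubly bonded to C7, which carries two methyl groups. In the product N5-C7 forms, so a ring of four atoms closes through C3, N4, C7 and N5. No hydrogen moves, so the product is drawn with a formal negative charge on N4 and a formal positive charge on N5.

Now the reasoning of the forecaster. The forecaster reasoned that separated charges would be poorly stabilised with no medium around them. It reasoned that the small ring would add to the cost, so that the product should lie high above the reactant. From that height it expected a transition state that comes late and looks like the closed ring. The forecaster argued that the two methyl groups on the attacked carbon should shield it and make it a reluctant partner. It thought that the lone pair of the attacking nitrogen would be spread toward its neighbours, and that this should weaken the attack. The forecaster held that a ring of four atoms would force a sharp angle of approach. On all this it expected a high barrier, and it expected the new bond to be already short at the saddle point.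

We turn to the geometry of the saddle point. The calculation gives N5-C7 measuring 1.95 Å at the transition state, and then N5-C7 measuring 1.57 Å at the product end of the path. For the electronic side we fix our terms: by bond order is meant the Wiberg bond order in the IAO basis, by charge the IAO charge, at B3LYP-D3(BJ)/def2-SVP. At the saddle point the calculation finds a bond order of 0.48 for N5-C7 at the transition state, next to a bond order of 1.27 for C7-N4 and a bond order of 1.30 for C3-N4. In terms of progress, N5-C7 has covered 56% of the way to its product bond order. As for the course of events, along the path the bonds change in one stage.

How high is the climb? Our convention for energies: what follows is electronic energy at ωB97M-V/def2-TZVP on geometries from B3LYP-D3(BJ)/def2-SVP in the gas phase wherever nothing else is named, with each barrier counted from the minimum at the reactant end of the path. The calculation gives a 45.6 kcal/mol barrier in electronic energy above the minimum at the reactant end of the path at ωB97M-V/def2-TZVP//B3LYP-D3(BJ)/def2-SVP in the gas phase. For the ring itself it gives a reaction energy of 35.4 kcal/mol in electronic energy between the minima at the two ends of the path at ωB97M-V/def2-TZVP//B3LYP-D3(BJ)/def2-SVP in the gas phase.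

Now we go through the guesses, item by item. On the height: the blind forecast of 38.0 kcal/mol for the barrier in electronic energy above the minimum at the reactant end of the path at ωB97M-V/def2-TZVP//B3LYP-D3(BJ)/def2-SVP in the gas phase came out 7.6 kcal/mol too low. On where the saddle point sits along the path: the blind forecast that the transition state would be late does not hold: the saddle point is central. On the length of the closing bond: the blind forecast of 1.70 Å for N5-C7 at the transition state came out 0.25 Å too short.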